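In the dipole `O=C1CC[N+:2](=[CH2:7])[N-:1]1`, N1 carries the formal negative charge and is bonded directly to the ring carbonyl carbon, while N2 carries the formal positive charge and the exocyclic methylene carbon C7. The ring of this molecule has five members: two nitrogens, two methylene groups and the carbonyl carbon. In the alkyne `CCOC[C:9]#[CH:5]`, the terminal carbon C5 bears one hydrogen and the internal carbon C9 bears the ethoxymethyl group, with the ether oxygen one carbon away from C9.

Two ways of joining the molecules are open. On the substituted carbon at nitrogen path, `O=C1CC[N+:2](=[CH2:7])[N-:1]1.CCOC[C:9]#[CH:5]>>CCOC[C:9]1=[CH:5][CH2:7][N:2]2CCC(=O)[N:1]21`, C7-C5 forms and N1-C9 forms, giving `CCOCC1=CCN2CCC(=O)N12`. On the substituted carbon at carbon path, `O=C1CC[N+:2](=[CH2:7])[N-:1]1.CCOC[C:9]#[CH:5]>>CCOC[C:9]1=[CH:5][N:1]2C(=O)CC[N:2]2[CH2:7]1`, C7-C9 forms and N1-C5 forms, giving `CCOC[C:9]1=[CH:5][N:1]2C(=O)CC[N:2]2[CH2:7]1`. On both paths C7-N2 drops to a single bond and C5-C9 becomes a double bond.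

The forecaster reasoned that N1 would be the nucleophilic end of the dipole and C7 its electron-poor end. It reasoned that N1 should seek the least hindered and most electrophilic alkyne carbon, the terminal carbon C5. It argued that C7 would then pair with C9, since the attached ether group could stabilise developing charge. The forecaster thought that this pairing would keep the ethoxymethyl group away from the carbonyl-flanked nitrogen. The other pairing was expected to press the substituent against the lactam ring. The forecaster expected that the path joining C9 to C7 would have the lower barrier. The level is ωB97M-V/def2-TZVP//B3LYP-D3(BJ)/def2-SVP in the gas phase, the energies are given in electronic energy and a barrier is counted from the separated molecules, unless something else is named. The blind forecast that the substituted carbon at carbon path would have the lower barrier does not hold: the barrier in electronic energy above the separated molecules at ωB97M-V/def2-TZVP//B3LYP-D3(BJ)/def2-SVP in the gas phase on the substituted carbon at nitrogen path, 8.8 kcal/mol, and that on the substituted carbon at carbon path, 8.2 kcal/mol, are about the same.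

Set side by side, the barrier in electronic energy above the separated molecules at ωB97M-V/def2-TZVP//B3LYP-D3(BJ)/def2-SVP in the gas phase of the substituted carbon at carbon path and that of the substituted carbon at nitrogen path lie 0.6 kcal/mol apart, which counts as about the same. The substituted carbon at carbon path and the substituted carbon at nitrogen path lie too close to name a winner.

For the transition states themselves, by bond order is meant the Wiberg bond order in the IAO basis, by charge the IAO charge, at B3LYP-D3(BJ)/def2-SVP. The transition state is early in both paths. Across the fork, the two paths are about the same in the mean share of their change in bond order that the two forming bonds have made and the charge on C7, all at the transition state. The balance between the two forming bonds comes next: the synchronicity at the transition state of the substituted carbon at carbon path, 0.88, is larger than that at the transition state of the substituted carbon at nitrogen path, 0.70. C7-C5 is further along than N1-C9 at the transition state of the substituted carbon at nitrogen path.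

The charges need a glance at the partners: C5 meets C7 on one path and N1 on the other, and C9 meets N1 on one path and C7 on the other. The calculation finds a charge of -0.31 e on N1 at the transition state of the substituted carbon at nitrogen path, a charge of -0.26 e on C5 and a charge of 0.00 e on C9. The rival pairing brings a charge of -0.29 e on N1 at the transition state of the substituted carbon at carbon path, a charge of -0.11 e on C9 and a charge of -0.17 e on C5.

Between the two ends of each path, the reaction energy in electronic energy between the separate, relaxed molecules of the two sides at ωB97M-V/def2-TZVP//B3LYP-D3(BJ)/def2-SVP in the gas phase on the substituted carbon at nitrogen path, -60.8 kcal/mol, and that on the substituted carbon at carbon path, -60.6 kcal/mol, are about the same. The barrier in electronic energy above the separated molecules at B3LYP-D3(BJ)/def2-SVP in the gas phase on the substituted carbon at nitrogen path, 3.0 kcal/mol, and that on the substituted carbon at carbon path, 3.5 kcal/mol, are about the same.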